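At the first sight of the structures the forecaster pictured a four-center exchange in one concerted motion. In the drawn molecules, partner A is `C=[CH:2]C`, which bears C2 and H2, and partner B is `C[N:4](O)[C:9](=O)O`, which bears N4 and C9. C2-H2 breaks and N4-C9 breaks, while C9-H2 forms and N4-C2 forms. H2 ends on C9 in `O=[CH:9]O`, and N4 ends on C2 in `C=[C:2](C)[N:4](C)O`. The reacting atoms C2, H2, C9 and N4 make up a ring of four atoms at the transition state.

The forecaster pictured H2 bridging C2 and C9 and N4 bridging the same two carbons. It reasoned that the bond from C2 to H2 would be strong and unpolarized. It also reasoned that H2 would find no good acceptor orbital on C9 until N4 had pulled away. Stretching N4-C9 should cost the conjugation between the nitrogen lone pair and the carboxyl group. The oxygen on N4 should ease the departure of the nitrogen and its attack at C2 to some degree. The forecaster expected no charge or radical stabilization to be available. It guessed one figure for the barrier of this exchange. The forecaster judged the overall bond accounting to be roughly thermoneutral. It concluded that the transition state would be central. The forecaster expected N4-C2 to be still long at the saddle point and N4-C9 to be stretched appreciably from its amide-like length.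

The geometry of the saddle point comes first. On the nitrogen side of the ring, the optimised structure has N4-C2 measuring 1.58 Å at the transition state. The forecast of 2.05 Å for N4-C2 is 0.47 Å longer than the calculated value. For the bond that N4 gives up, the path offers N4-C9 measuring 1.40 Å at the reactant end of the path and then N4-C9 measuring 1.64 Å at the transition state. The forecast of 1.85 Å for N4-C9 is 0.21 Å longer than the calculated value. The hydrogen side of the ring has C2-H2 measuring 1.10 Å at the reactant end of the path and then C2-H2 measuring 1.25 Å at the transition state, with C9-H2 measuring 1.81 Å.

How far has each bond come at this point? Here, by bond order is meant the Wiberg bond order in the IAO basis, by charge the IAO charge, at B3LYP-D3(BJ)/def2-SVP. The saddle point carries an N4-C2 bond order of 0.77 at the transition state and an N4-C9 bond order of 0.68. N4-C2 has made 67% of its change in bond order, and N4-C9 has made 37% of its change in bond order. On the hydrogen side, C2-H2 has made 32% of its change in bond order, and C9-H2 has made 19% of its change in bond order. The four forming and breaking bonds have made 39% of their change in bond order on average. The blind forecast that the transition state would be central does not hold: the saddle point is early. Along the reaction coordinate, the path has a single stage.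

The remaining question is the height of the step. For what comes now, unless something else is named, an energy here is an electronic energy at ωB97M-V/def2-TZVP on geometries from B3LYP-D3(BJ)/def2-SVP in the gas phase, and a barrier is counted from the separated molecules. Reshaping the first molecule takes 46.8 kcal/mol of electronic energy to distort partner A into its transition-state shape at B3LYP-D3(BJ)/def2-SVP in the gas phase. Reshaping the second takes 31.0 kcal/mol of electronic energy to distort partner B into its transition-state shape at B3LYP-D3(BJ)/def2-SVP in the gas phase. Next comes an electronic interaction energy of 8.5 kcal/mol between the two distorted partners at the transition state at B3LYP-D3(BJ)/def2-SVP in the gas phase. A first figure for the climb is a barrier of 86.2 kcal/mol in electronic energy above the separated molecules at B3LYP-D3(BJ)/def2-SVP in the gas phase. The reference figure is a barrier of 92.5 kcal/mol in electronic energy above the separated molecules at ωB97M-V/def2-TZVP//B3LYP-D3(BJ)/def2-SVP in the gas phase. The blind forecast of 68.0 kcal/mol for the barrier in electronic energy above the separated molecules at ωB97M-V/def2-TZVP//B3LYP-D3(BJ)/def2-SVP in the gas phase lies 24.5 kcal/mol under the calculated value.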